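Look at what sits on the reacting atoms in the two molecules we have on the board: `C[N-:3][N+:9]#[C:8]C(F)(F)F.C[Si](C)(C)C[C:2]#[CH:1]>>C[Si](C)(C)C[c:2]1[c:8](C(F)(F)F)[n:9][n:3](C)[cH:1]1`. In the first molecule a methyl group stands on N3, the central nitrogen N9 carries no substituent, and C8 bears the trifluoromethyl group. In the second, C1 is the terminal alkyne carbon with its hydrogen, and C2 carries a methylene group that leads on to the trimethylsilyl group. Two bonds form, C8-C2 and N3-C1, so the product has a five-membered ring with the trifluoromethyl group on C8 and the silicon-bearing methylene on the neighbouring C2. The step drawn here, read from left to right, is a 1,3-dipolar cycloaddition of a nitrile imine to an alkyne.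

At the saddle point the reacting atoms C1, C2, C8, N9 and N3 form a ring of five atoms. That saddle point and the minima on both sides are optimised at B3LYP-D3(BJ)/def2-SVP, and every other level we take up is a single point on those geometries. So we have two questions on the board. How high is the barrier? And how far does that number differ from one level to the next?

What follows is electronic energy at B3LYP-D3(BJ)/def2-SVP in the gas phase, with each barrier counted from the separated molecules, wherever nothing else is named. The step starts with a barrier that comes to 3.3 kcal/mol in electronic energy above the separated molecules at B3LYP-D3(BJ)/def2-SVP in the gas phase. Across the whole step we write down a -115.7 kcal/mol reaction energy in electronic energy between the separate, relaxed molecules of the two sides at B3LYP-D3(BJ)/def2-SVP in the gas phase.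

Now let us keep to one functional name and change the basis set: what does B3LYP-D3(BJ)/def2-TZVP give? The step has a barrier that comes to 7.9 kcal/mol in electronic energy above the separated molecules at B3LYP-D3(BJ)/def2-TZVP//B3LYP-D3(BJ)/def2-SVP in the gas phase. From end to end we now write a -105.3 kcal/mol reaction energy in electronic energy between the separate, relaxed molecules of the two sides at B3LYP-D3(BJ)/def2-TZVP//B3LYP-D3(BJ)/def2-SVP in the gas phase. Set against B3LYP-D3(BJ)/def2-SVP, B3LYP-D3(BJ)/def2-TZVP//B3LYP-D3(BJ)/def2-SVP raises the barrier, counted from the separated molecules, by 4.6 kcal/mol; both barriers are in electronic energy in the gas phase.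

We turn to the second name on our list, with the smaller of its two entries taken up by PBE0-D3(BJ)/def2-SVP. Here we read a barrier that comes to 3.7 kcal/mol in electronic energy above the separated molecules at PBE0-D3(BJ)/def2-SVP//B3LYP-D3(BJ)/def2-SVP in the gas phase. The two ends of the step stand at a -126.4 kcal/mol reaction energy in electronic energy between the separate, relaxed molecules of the two sides at PBE0-D3(BJ)/def2-SVP//B3LYP-D3(BJ)/def2-SVP in the gas phase. Set against B3LYP-D3(BJ)/def2-SVP, PBE0-D3(BJ)/def2-SVP//B3LYP-D3(BJ)/def2-SVP moves the barrier, counted from the separated molecules, by 0.4 kcal/mol: the two values count as about the same; both barriers are in electronic energy in the gas phase.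

What about its partner entry, PBE0-D3(BJ)/def2-TZVP? The board now carries a barrier that comes to 7.6 kcal/mol in electronic energy above the separated molecules at PBE0-D3(BJ)/def2-TZVP//B3LYP-D3(BJ)/def2-SVP in the gas phase. Beside it we put a -117.2 kcal/mol reaction energy in electronic energy between the separate, relaxed molecules of the two sides at PBE0-D3(BJ)/def2-TZVP//B3LYP-D3(BJ)/def2-SVP in the gas phase. Set against B3LYP-D3(BJ)/def2-SVP, PBE0-D3(BJ)/def2-TZVP//B3LYP-D3(BJ)/def2-SVP raises the barrier, counted from the separated molecules, by 4.3 kcal/mol; both barriers are in electronic energy in the gas phase.

Two levels remain, both with the same basis set, and we begin with M06-2X/6-311+G(d,p). For the saddle point we write a barrier that comes to 8.5 kcal/mol in electronic energy above the separated molecules at M06-2X/6-311+G(d,p)//B3LYP-D3(BJ)/def2-SVP in the gas phase. The step as a whole comes with a -114.7 kcal/mol reaction energy in electronic energy between the separate, relaxed molecules of the two sides at M06-2X/6-311+G(d,p)//B3LYP-D3(BJ)/def2-SVP in the gas phase. Set against B3LYP-D3(BJ)/def2-SVP, M06-2X/6-311+G(d,p)//B3LYP-D3(BJ)/def2-SVP raises the barrier, counted from the separated molecules, by 5.2 kcal/mol; both barriers are in electronic energy in the gas phase.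

And what is left for ωB97X-D/6-311+G(d,p)? Our last line holds a barrier that comes to 8.7 kcal/mol in electronic energy above the separated molecules at ωB97X-D/6-311+G(d,p)//B3LYP-D3(BJ)/def2-SVP in the gas phase. Next to it goes a -116.8 kcal/mol reaction energy in electronic energy between the separate, relaxed molecules of the two sides at ωB97X-D/6-311+G(d,p)//B3LYP-D3(BJ)/def2-SVP in the gas phase. Set against B3LYP-D3(BJ)/def2-SVP, ωB97X-D/6-311+G(d,p)//B3LYP-D3(BJ)/def2-SVP raises the barrier, counted from the separated molecules, by 5.4 kcal/mol; both barriers are in electronic energy in the gas phase.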